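Notes for later. The ring to watch is the one the reacting atoms make at the saddle point, six atoms in all, and it belongs to this reaction: `C=[C:6](C)[C:2](=O)[OH:1].O[C:9](O)=[O:7]>>C=[C:6](C)[C:9](O)(O)[OH:7].O=[C:2]=[O:1]`.

Sorted by what happens to the bonds, this step stands with steps that start from two molecules, from a public data set, recomputed at one level, in which likewise a carbon-carbon bond forms, a hydrogen-oxygen bond forms, a carbon-carbon bond breaks, a hydrogen-oxygen bond breaks, a carbon-oxygen single bond becomes a double bond and a carbon-oxygen double bond becomes a single bond. In the steps of one class the same bonds change and the same ones share an atom; the members have at most 10 non-hydrogen atoms.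

Now the drawing, atom by atom. One molecule is methacrylic acid. Its C6 is an alkene carbon with no hydrogen on it: it carries a methylene end through a double bond, a methyl group, and the carboxyl carbon C2. C2 bears a carbonyl oxygen and the hydroxyl oxygen O1, and O1 carries H1. The other molecule is carbonic acid. Its carbon C9 carries two hydroxyl groups and a double bond to O7, and O7 has no hydrogen as drawn. Both molecules are neutral and open-chain.

Going round the ring of the saddle point, the atoms are C6, C2, O1, H1, O7 and C9, and C9 is next to C6 again. Six bonds change. Between the two molecules, C6-C9 forms and O7-H1 forms. Inside methacrylic acid, C2-C6 breaks and O1-H1 breaks. C2-O1 rises to a double bond, and C9-O7 drops to a single bond.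

The products are two neutral molecules. In the organic one, C6 now bears C9 where it bore C2, and C9 now bears three hydroxyl groups, with O7 and H1 making up the new one. The other product is carbon dioxide, in which C2 bears two doubly bonded oxygens, O1 and the former carbonyl oxygen.

The two barriers are taken from the separated molecules; one level serves throughout, B3LYP-D3(BJ)/def2-SVP, for geometries and harmonic frequencies too; free energies are for ideal gases at 1 atm each, 298.15 K; in this class two molecules meet at the saddle point. To reach a free energy of activation the electronic barrier is corrected for zero-point energy, for thermal enthalpy and, through minus the temperature times its change, for entropy. For this step the calculation gives 51.2 kcal/mol in electronic energy and 61.9 kcal/mol in free energy: its correction is +10.7 kcal/mol. By itself the entropy term is +13.0 kcal/mol: two molecules that moved freely are one unit at the saddle point, and that motion is now vibration. Among 109 steps of this class the correction runs from +9.4 kcal/mol to +12.7 kcal/mol in four cases of five, with +10.8 kcal/mol as its median; the step told here lies inside that range. To estimate a further step of this class, add 10.8 kcal/mol to its electronic barrier and expect to be within 1.9 kcal/mol, as for at least four in five counted steps. On this step the rule predicts 62.0 kcal/mol, the calculation finds 61.9 kcal/mol, 0.1 kcal/mol away, inside the margin. On the same geometries the more reliable ωB97M-V/def2-TZVP gives this step an electronic barrier of 60.6 kcal/mol.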